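What does someone with nothing but the structures have to go on? This: `[NH:3]1c2c(/C(C[CH:8]1)=C/C(=O)Nc1ccc(NC(=O)C)cc1)c(cc(Cl)c2)Cl.C([CH:4]=[CH2:9])#N>>N#C[CH:4][CH2:9][C@@H:8]1[NH:3]c2cc(cc(Cl)c2/C(=C/C(Nc2ccc(NC(=O)C)cc2)=O)C1)Cl`. The forecaster thought that the radical at C8 would attack the terminal carbon C9 and that a radical next to the cyano group would form at C4. In kind, the step is an attack of a carbon radical on an alkene bearing an acceptor group. The substrate carries its radical centre at C8, bonded to N3 of the ring, and the acrylonitrile has its double bond between C9 and C4. One bond forms as drawn, C8-C9, and C9-C4 becomes single. Two things have to be known: how high the barrier is, and how long C8-C9 is at the transition state.

The forecaster reasoned that the lone pair on N3 would make the radical at C8 electron-rich and nucleophilic. The cyano group should lower the acceptor orbital of the alkene, and this polar match should lower the barrier. The forecaster argued that the two chlorine atoms would pull electron density from the ring and leave the radical less nucleophilic. A secondary radical centre in a six-membered ring should add some cost as well, and C8 should give up part of its stabilisation from nitrogen as it pyramidalises. The forecaster judged that attraction between the bound partners would be partly lost at the transition state, and that this would raise the barrier. The forecaster concluded that a clearly exothermic step should have an early transition state and that the forming C8-C9 bond should remain long there.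

How high, then, is the climb? Gas-phase electronic energy is meant, measured from the complex of the two partners. The source of both energies and geometries is OrbMol v2, a neural network potential. The calculation returns a barrier of 8.0 kcal/mol. The blind guess of 7.5 kcal/mol for the barrier lies 0.5 kcal/mol under the calculated value. What separates the two sides in energy? For the step as a whole there is a reaction energy of -18.7 kcal/mol from the first minimum to the last. Only one starting arrangement and conformer of the partners was followed.

Which lengths describe the bonds around the new one? The alkene carbons come with a C9-C4 length of 1.33 Å at the start of the path, C9-C4 at 1.36 Å at the saddle point and C9-C4 at 1.49 Å in the path's last minimum. And what of the link between the radical centre and its ring nitrogen? That bond shows a C8-N3 length of 1.37 Å at the reactant end of the path, C8-N3 at 1.38 Å at the saddle and C8-N3 at 1.45 Å at the product end. The new bond itself comes out as C8-C9 at 1.55 Å at the product end of the path. One question remains open, the length at the saddle point, and the structure there has C8-C9 of length 2.27 Å at the transition state. The forecast of 2.32 Å for C8-C9 is 0.05 Å longer than the calculated value. The potential was trained to match ωB97M-V/def2-TZVPD.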